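Before any energy is quoted, what has to happen to the bonds? In `Cc1ccc([C@@H:6]([C:1]#[CH:4])[O:5][CH:7]=[CH2:3])cc1` the bond C3-C4 forms and the bond O5-C6 breaks. The drawn structures show the other changes. C7-O5 rises to a double bond, and C6-C1 rises to a double bond. C3-C7 drops to a single bond. C1-C4, a triple bond in the reactant, is drawn double in `Cc1ccc([CH:6]=[C:1]=[CH:4][CH2:3][CH:7]=[O:5])cc1`. At the saddle point the reacting atoms form a ring of six atoms.

Where were the geometries found? The saddle point and the minima on both sides were optimised at B3LYP-D3(BJ)/def2-SVP; every other level named below is a single point on those structures. A convention is needed before a number can mean anything: energies are given in electronic energy at B3LYP-D3(BJ)/def2-SVP in the gas phase, unless something else is named, and a barrier is counted from the minimum at the reactant end of the path.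

How high is the saddle point at the geometry's own level, and what do the other levels make of it? How large is the gap between one level and another? For the geometry's own level the calculation finds a barrier in electronic energy above the minimum at the reactant end of the path at B3LYP-D3(BJ)/def2-SVP in the gas phase that comes to 22.9 kcal/mol. Keeping that name and changing the basis set leads to a barrier in electronic energy above the minimum at the reactant end of the path at B3LYP-D3(BJ)/def2-TZVP//B3LYP-D3(BJ)/def2-SVP in the gas phase that comes to 21.1 kcal/mol. The next single point yields a barrier in electronic energy above the minimum at the reactant end of the path at PBE0-D3(BJ)/def2-TZVP//B3LYP-D3(BJ)/def2-SVP in the gas phase that comes to 24.4 kcal/mol. Then comes a barrier in electronic energy above the minimum at the reactant end of the path at M06-2X/6-31G(d)//B3LYP-D3(BJ)/def2-SVP in the gas phase that comes to 30.4 kcal/mol. The remaining level returns a barrier in electronic energy above the minimum at the reactant end of the path at ωB97M-V/def2-TZVP//B3LYP-D3(BJ)/def2-SVP in the gas phase that comes to 29.6 kcal/mol.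

What does the step release between its two end minima? The optimised end points are separated by a reaction energy in electronic energy between the minima at the two ends of the path at B3LYP-D3(BJ)/def2-SVP in the gas phase that comes to -29.0 kcal/mol. With the other basis set the computed value is a reaction energy in electronic energy between the minima at the two ends of the path at B3LYP-D3(BJ)/def2-TZVP//B3LYP-D3(BJ)/def2-SVP in the gas phase that comes to -28.7 kcal/mol. The single points continue with a reaction energy in electronic energy between the minima at the two ends of the path at PBE0-D3(BJ)/def2-TZVP//B3LYP-D3(BJ)/def2-SVP in the gas phase that comes to -29.8 kcal/mol, and then with a reaction energy in electronic energy between the minima at the two ends of the path at M06-2X/6-31G(d)//B3LYP-D3(BJ)/def2-SVP in the gas phase that comes to -25.6 kcal/mol. This series closes with a reaction energy in electronic energy between the minima at the two ends of the path at ωB97M-V/def2-TZVP//B3LYP-D3(BJ)/def2-SVP in the gas phase that comes to -25.3 kcal/mol.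

Which way, and by how much, does each level stand against the geometry's own? Going from B3LYP-D3(BJ)/def2-SVP to B3LYP-D3(BJ)/def2-TZVP//B3LYP-D3(BJ)/def2-SVP, in electronic energy in the gas phase, lowers the barrier, counted from the minimum at the reactant end of the path, by 1.8 kcal/mol. Going from B3LYP-D3(BJ)/def2-SVP to PBE0-D3(BJ)/def2-TZVP//B3LYP-D3(BJ)/def2-SVP, in electronic energy in the gas phase, raises the barrier, counted from the minimum at the reactant end of the path, by 1.5 kcal/mol. Going from B3LYP-D3(BJ)/def2-SVP to M06-2X/6-31G(d)//B3LYP-D3(BJ)/def2-SVP, in electronic energy in the gas phase, raises the barrier, counted from the minimum at the reactant end of the path, by 7.5 kcal/mol. Going from B3LYP-D3(BJ)/def2-SVP to ωB97M-V/def2-TZVP//B3LYP-D3(BJ)/def2-SVP, in electronic energy in the gas phase, raises the barrier, counted from the minimum at the reactant end of the path, by 6.8 kcal/mol.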